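`C/[N:6]=[C:4](\C)[O:5][c:9]1cccc(C(F)F)c1>>C[N:6]([C:4](C)=[O:5])[c:9]1cccc(C(F)F)c1`

`COC(=O)c1ccc[c:9]([O:5]/[C:4](C)=[N:6]/C)c1>>COC(=O)c1ccc[c:9]([N:6](C)[C:4](C)=[O:5])c1`

One class holds both reactions shown: taken from left to right as drawn, either one is a Chapman rearrangement.

One group separates the two: the first line, the difluoromethyl member, has a difluoromethyl group on the benzene ring, and the second line, the methoxycarbonyl member, has a methoxycarbonyl group at that same ring position. Every other atom is shared, and each atom label names the same atom in both members.

Left-hand side, each member: one neutral molecule. Ring carbon C9 carries O5, O5 is joined to C4, and C4 carries a methyl group and a double bond to N6, which bears a methyl group of its own. Right-hand side, each member: one neutral molecule again, an amide and an isomer of the left-hand side. C9 now carries N6, N6 is joined to C4, and C4 has a double bond to O5.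

The right-hand side has a new bond, C9-N6, and C9-O5 is lost. Within the chain, C4-N6 drops to a single bond and O5-C4 rises to a double bond.

The changed group is on a ring carbon, and on none of C9, O5, C4 or N6. One ring carbon lies between C9 and the carbon bearing the group. That places it meta to O5 on the left-hand side and meta to N6 on the right-hand side.

In the solvent model no structure is relaxed again: reactants and products stand as optimised in the gas phase; the reaction energies compared are electronic ones, from the single level B3LYP-D3(BJ)/def2-SVP; one definition serves both members: right-hand side less left-hand side, taken between the reactant and the product, each at its lowest located minimum; two reaction energies within 1.0 kcal/mol of each other are too close to call; otherwise the more negative one is named as the lower.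

For the reaction energy in the gas phase the calculation returns -20.8 kcal/mol for the difluoromethyl member and -20.6 kcal/mol for the methoxycarbonyl member; with a difference of 0.2 kcal/mol no lower member is named.

Taken in a conductor-like polarizable continuum model of acetonitrile, the reaction energy is -23.4 kcal/mol in the difluoromethyl member's case and -22.1 kcal/mol in the methoxycarbonyl member's; the two differ by 1.3 kcal/mol, with the difluoromethyl member the lower.

On paper, the methoxycarbonyl member's reaction forwards and the difluoromethyl member's backwards add up to an exchange, whose energy is the methoxycarbonyl member's reaction energy less the difluoromethyl member's.

From the gas phase to the conductor-like model of acetonitrile, -2.6 kcal/mol is the shift of the difluoromethyl member's reaction energy and -1.5 kcal/mol that of the methoxycarbonyl member's; the difference reads +0.2 kcal/mol in the gas phase and +1.3 kcal/mol in the conductor-like model of acetonitrile and so changes by 1.1 kcal/mol.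

The count for this class covers 178 pairs built from 132 reactions: a reaction energy shifts by 1.3 kcal/mol in the median, a difference by 0.3 kcal/mol (sizes only); eight in ten differences change by 0.9 kcal/mol at most; 67 pairs can be ranked in the gas phase, and in the conductor-like model of acetonitrile the ranking is unchanged in 47, reversed in 1 and lost, as too close, in 19; this pair is one of the pairs counted for the class.

For one more pair from the class, the difference in the gas phase serves as the estimate in the conductor-like model of acetonitrile, to within 0.9 kcal/mol eight times out of ten; the lower member stays the lower in 47 of 67 pairs that can be ranked; a difference changes by 0.3 kcal/mol in the median, a reaction energy on its own shifts by 1.3 kcal/mol: at least twice as much; the counts compare one setting with the other and give no verdict on the continuum model.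

For this pair the rule is off by 1.1 kcal/mol, a miss outside the 0.9 kcal/mol that covers eight pairs in ten; in the gas phase no lower member can be named, while in the conductor-like model of acetonitrile the difluoromethyl member lies lower.

How often such an estimate holds was counted on some computed cases of the class; for further cases it may hold less often.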